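`Clc1ccccc1-c1cccc[n:2]1.C[C:8](=[O:5])[O:6][OH:3]`

Notes to self, structures only for now. N2 is the ring nitrogen of the pyridine `Clc1ccccc1-c1ccccn1`; the ring carbon next to it carries a phenyl ring, and that phenyl ring has a chlorine on the carbon next to the link between the two rings. Its partner is peracetic acid, `C[C:8](=[O:5])[O:6][OH:3]`: O3 carries H3 and is bonded to O6, and O6 is bonded to C8, the carbon that also bears the methyl group and the doubly bonded O5. The whole step as drawn is `Clc1ccccc1-c1cccc[n:2]1.C[C:8](=[O:5])[O:6][OH:3]>>Clc1ccccc1-c1cccc[n+:2]1[O-:3].C[C:8]([OH:5])=[O:6]`.

As drawn, from left to right, this step is an oxidation of a pyridine at nitrogen to its N-oxide by a peracid.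

Two molecules stand on the right. One is `[O-:3][n+:2]1ccccc1-c1ccccc1Cl`, the chlorophenyl pyridine with O3 bonded to N2; the drawing gives N2 a formal plus charge and O3 a formal minus charge. The other is acetic acid, `C[C:8](=[O:6])[OH:5]`, in which C8 bears the methyl group, a double bond to O6 and a single bond to O5, and O5 carries the former H3. Two bonds are new on the product side: N2-O3 and H3-O5. Two are gone: O3-H3 and O3-O6. O3 passes from O6 to N2, and H3 passes from O3 to O5. At C8 the drawing swaps the bond types: O6-C8 rises to a double bond and C8-O5 drops to a single bond. N2 has two bonded neighbours on the left and three on the right, the third being O3.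

One set of geometries, optimised at B3LYP-D3(BJ)/def2-SVP, serves both levels; a reaction energy is the difference between the separate, relaxed molecules of the two sides; the comparison is of electronic energies in the gas phase.

At B3LYP-D3(BJ)/def2-SVP this step's reaction energy is -24.5 kcal/mol; at B3LYP-D3(BJ)/def2-TZVP it is -23.4 kcal/mol: the reaction energy shifts by +1.1 kcal/mol.

Within the class, over 58 counted steps, the shift has its median at +0.9 kcal/mol; +0.8 kcal/mol to +1.5 kcal/mol holds eight of ten; this step, one of those counted, lies inside that span.

For a further step of this class, add 0.9 kcal/mol to the value at B3LYP-D3(BJ)/def2-SVP, and the result estimates that step's reaction energy at B3LYP-D3(BJ)/def2-TZVP, give or take 0.6 kcal/mol (how far that span reaches from its median); the margin tells how well the one level can stand in for the other in this class, not how accurate either is.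

Worked on this step, -24.5 kcal/mol plus 0.9 kcal/mol makes -23.6 kcal/mol; at B3LYP-D3(BJ)/def2-TZVP the calculation gives -23.4 kcal/mol, a gap of 0.2 kcal/mol, inside the margin.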